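Bonds to make and break, by label, in `c1ccc([C@H:4]([F:2])[CH2:1][SiH3:8])nc1>>[F:2][SiH3:8].c1ccc([CH:4]=[CH2:1])nc1`: Si8-F2 is the new bond, while Si8-C1 and C4-F2 are lost. The step drawn here, read from left to right, is a four-centre beta-elimination of a 2-substituted ethylsilane. The left side is one molecule, `[F:2][C@H:4]([CH2:1][SiH3:8])c1ccccn1`, with a two-carbon chain, C4 and C1, joined by C1-C4. C4 carries F2, one hydrogen and a pyridine ring, bonded through the ring carbon next to the ring nitrogen. That makes C4 the one stereocentre of the molecule, drawn with a defined configuration. C1 is a methylene carbon with two hydrogens, and its remaining bond goes to Si8, the silicon of a silyl group with three hydrogens. The right side has two separate molecules. One is the vinylpyridine `[CH2:1]=[CH:4]c1ccccn1`, whose vinyl group is made of C4 and C1: C1-C4 rises to a double bond, C1 is now a terminal methylene, and C4 is a carbon with one hydrogen, bonded to the same ring carbon. The other is fluorosilane, `[F:2][SiH3:8]`, where Si8 bears F2 in the place of C1: F2 passes from C4 to Si8.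

Electronic energies in the gas phase are used throughout; one set of geometries, optimised at B3LYP-D3(BJ)/def2-SVP, serves both levels; by reaction energy is meant the difference between the separate, relaxed molecules of the two sides. This step's reaction energy is -12.8 kcal/mol at B3LYP/def2-SVP and -7.3 kcal/mol at B3LYP-D3(BJ)/def2-SVP: the reaction energy shifts by +5.5 kcal/mol. Within the class, over 158 counted steps, the same change of level shifts the reaction energy by +5.8 kcal/mol in the median, by +4.3 kcal/mol to +7.7 kcal/mol in eight of ten; this step is among those counted and lies inside that span. For a further step of this class, the estimate of the reaction energy at B3LYP-D3(BJ)/def2-SVP is the value at B3LYP/def2-SVP plus 5.8 kcal/mol, usually to within 1.9 kcal/mol, as far as that span reaches from the median; the margin is on the shift between the two levels alone, not on how accurate either level is. This step by the rule: -12.8 kcal/mol plus 5.8 kcal/mol comes to -7.0 kcal/mol, where B3LYP-D3(BJ)/def2-SVP gives -7.3 kcal/mol, 0.3 kcal/mol away, inside the margin.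

How often such an estimate holds was counted on some computed cases of the class; for further cases it may hold less often.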